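For this case the forecaster had the structures of both sides, the bonds that change, the level and the medium before it. It had no number from the calculation: no energy, no length and no bond order. The step as drawn is `CC(C)[C:2]1=[C:10](C)[CH2:1][CH:4]=[CH:11][CH2:3]1>>CC(C)[c:2]1[c:10](C)[cH:1][cH:4][cH:11][cH:3]1.[H][H]`. The step drawn here, read from left to right, is a loss of dihydrogen from a cyclohexa-1,4-diene to an arene.

The ring of the reactant holds six carbons, with double bonds between C2 and C10 and between C4 and C11. C1 and C3 each bear two hydrogens and stand opposite each other across the ring, and one hydrogen on each carbon is named here after that carbon, H1 on C1 and H3 on C3. A methyl group stands on C10, next to C1, and an isopropyl group stands on C2, next to C3. The bonds H3-C3 and C1-H1 break and H3-H1 forms, and both alkyl groups stay on the ring.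

From these structures the forecaster reasoned that two strong carbon-hydrogen bonds would have to stretch well before the new bond and the ring paid anything back. It thought that the driving force of the step would not spare that cost. The forecaster expected the two alkyl groups to lower the barrier only slightly against the parent ring. It assumed that the entropy of the departing dihydrogen would not yet be much released at the transition state. The forecaster concluded with one figure for the free energy of activation.

For the geometry the forecaster pictured a roughly symmetric transition state. It expected both breaking bonds to be clearly elongated. The forecaster reasoned that the isopropyl group beside C3 might leave H3-C3 marginally more stretched than C1-H1. The forecaster judged the transition state central because it pictured substantial bond breaking in a ring not yet flat.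

The calculation comes next, starting with the energies of the step. Energies are given in free energy (low modes after Grimme, 1 atm) at ωB97M-V/def2-TZVP//B3LYP-D3(BJ)/def2-SVP in the gas phase, unless something else is named, and a barrier is counted from the reactant at its lowest located minimum. Across the whole step, from the reactant to the two products, the calculation has a -13.3 kcal/mol reaction energy in free energy (low modes after Grimme, 1 atm) between the separate, relaxed molecules of the two sides at ωB97M-V/def2-TZVP//B3LYP-D3(BJ)/def2-SVP in the gas phase. For the climb to the transition state it arrives at a barrier in free energy (low modes after Grimme, 1 atm) above the reactant at its lowest located minimum at ωB97M-V/def2-TZVP//B3LYP-D3(BJ)/def2-SVP in the gas phase that comes to 44.4 kcal/mol. The blind forecast of 43.0 kcal/mol for the barrier in free energy (low modes after Grimme, 1 atm) above the reactant at its lowest located minimum at ωB97M-V/def2-TZVP//B3LYP-D3(BJ)/def2-SVP in the gas phase lies 1.4 kcal/mol under the calculated value and counts as a hit.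

The geometry can now be followed one bond at a time. On the side of the ring that carries the isopropyl group, the path runs from H3-C3 measuring 1.11 Å at the reactant end of the path to H3-C3 measuring 1.51 Å at the transition state. The forecast of 1.47 Å for H3-C3 is 0.04 Å shorter than the calculated value and counts as a hit. On the opposite side, the optimised structures have C1-H1 measuring 1.11 Å at the reactant end of the path and C1-H1 measuring 1.50 Å at the transition state. The forecast of 1.45 Å for C1-H1 is 0.05 Å shorter than the calculated value and counts as a hit. Set side by side, H3-C3 at the transition state, 1.51 Å, and C1-H1, 1.50 Å, are about the same. The bond between the two hydrogens shows H3-H1 measuring 1.03 Å at the transition state, and then H3-H1 measuring 0.76 Å at the product end of the path.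

The electronic side of the same structure comes next. By bond order is meant the Wiberg bond order in the IAO basis, by charge the IAO charge, at B3LYP-D3(BJ)/def2-SVP. The three bonds that form or break carry a bond order of 0.43 for H3-H1 at the transition state, a bond order of 0.46 for H3-C3 and a bond order of 0.46 for C1-H1. Within the ring, the two bonds drawn double in the reactant carry a bond order of 1.64 for C2-C10 and a bond order of 1.69 for C4-C11. Two of the bonds drawn single, those beside the carbons with alkyl groups, carry a bond order of 1.16 for C3-C2 and a bond order of 1.16 for C10-C1. The remaining two carry a bond order of 1.21 for C3-C11 and a bond order of 1.21 for C1-C4.

The charges on the atoms involved can be read pair by pair. The calculation places H3 with a charge of 0.13 e at the reactant end of the path and H3 with a charge of 0.03 e at the transition state. Its carbon partner appears as C3 with a charge of -0.24 e at the reactant end of the path and C3 with a charge of -0.16 e at the transition state. Across the ring stand H1 with a charge of 0.13 e at the reactant end of the path and H1 with a charge of 0.03 e at the transition state, and the carbon there appears as C1 with a charge of -0.24 e at the reactant end of the path and C1 with a charge of -0.16 e at the transition state.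

The motion across the barrier belongs to the same structure, which has a single imaginary frequency of 1423i cm-1. H3-H1 makes up 47% of the stretching of the three forming and breaking bonds in the imaginary mode. H3-C3 makes up 26% of the stretching of the three forming and breaking bonds in the imaginary mode, and C1-H1 makes up 27% of the stretching of the three forming and breaking bonds in the imaginary mode.

The last question is the look of the transition state along the whole path. Along the path the bonds change in one stage, and along the path H3-C3 and C1-H1 change together. H3-C3 and C1-H1 are about equally far along at the transition state. On average the three forming and breaking bonds stand at 48% of their change in bond order at the transition state. The blind forecast that the transition state would be central holds: this is a central transition state.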